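In `C[Si](C)(C)[C@H:7]([CH2:2][CH:8]=[CH2:9])[CH:3]=[CH2:6]>>C[Si](C)(C)/[CH:7]=[CH:3]\[CH2:6][CH2:9][CH:8]=[CH2:2]` a trimethylsilyl group is bonded to C7, the stereocentre of the reactant. C7 also carries one hydrogen and two carbon neighbours. One is C3, the inner carbon of a vinyl group whose methylene end is C6. The other is C2, a methylene carbon bonded to C8, and C8 is double-bonded to the methylene end C9, which makes this second substituent an allyl group. Read along the carbons, the reactant holds a chain of six: C6, C3, C7, C2, C8, C9, with a double bond at each end and the saturated pair C7 and C2 in the middle. That is the drawn form of a Cope rearrangement, and the two chain ends, C6 and C9, are the atoms that meet. C9-C6 forms and C2-C7 breaks. C9-C8 drops to a single bond, and C3-C6 drops to a single bond as well. C8-C2 rises to a double bond, and C7-C3 rises to a double bond. No hydrogen changes its carbon, and the silicon atom stays bonded to C7 on both sides of the arrow, with its three methyl groups untouched. In the product C7 is no longer a stereocentre: it is a vinylic carbon, and the drawn double bond has the silyl group and C6 cis to each other. C6 and C9 are now two adjacent methylene groups, and C2 is the methylene end of a terminal double bond to C8. The calculation locates a saddle point for this step at which the reacting atoms form a ring of six atoms, with a boat shape. How high is the barrier of this step? No structure was relaxed in a solvent: each number there rests on single points at the gas-phase geometries and is set against the gas phase; energies are electronic, at B3LYP-D3(BJ)/def2-SVP, the barrier counted from the minimum at the reactant end of the path; 0.5 kcal/mol or less counts as about the same. The calculation gives the rearrangement a barrier of 38.6 kcal/mol in the gas phase. In acetonitrile the conductor-like model raises the barrier by 0.5 kcal/mol and SMD raises it by 0.5 kcal/mol: both count as about the same as in the gas phase. In toluene the conductor-like model raises the barrier by 0.3 kcal/mol and SMD raises it by 0.2 kcal/mol: both count as about the same as in the gas phase. In the conductor-like model the barrier comes out about the same in acetonitrile and in toluene: 0.2 kcal/mol apart. By charge is meant the IAO charge. The labelled atoms are the six chain carbons C6, C3, C7, C2, C8 and C9 as drawn: C9-C6 forms, C2-C7 breaks, C8-C2 and C7-C3 rise to double bonds, and C9-C8 and C3-C6 drop to single bonds. The labelled atoms bear about as much charge, whatever its sign, at the transition state as at the reactant end of the path. In every 100 steps computed alike whose labelled atoms bear about as much charge, signs aside, at the transition state, acetonitrile in the conductor-like model lowers the barrier in 48, raises it in 17 and leaves it about the same in 35: this step belongs to the 35 with about the same barrier; in SMD acetonitrile leaves this step's barrier about the same. For steps of this kind the more reliable ωB97M-V/def2-TZVP puts the gas-phase barrier about 7 kcal/mol higher than B3LYP-D3(BJ)/def2-SVP does, which would make it about 46 kcal/mol for this step.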